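What the forecaster could see was the pair of reactants, `C[C:4](=O)[OH:2]` and `N[CH:7](N)O`, the two products, `C[C:4](=O)[C:7](N)(N)O` and `[OH2:2]`, and the list of bonds that change. What it could not see was any number from the calculation. The drawn structures say this much. C7-C4 forms and H7-O2 forms, while C7-H7 breaks and C4-O2 breaks. The hydroxyl group on C4 departs with H7 as water, and the acyl carbon C4 becomes bonded to C7. The four reacting atoms, C7, C4, O2 and H7, make up a ring of four atoms at the transition state. C7 bears two amino groups and a hydroxyl group; C4 bears a methyl group and the carbonyl oxygen.

The forecaster reasoned that an exchange of single bonds around four centres, with no base or nucleophile to help, should cost a great deal of energy in the gas phase. It thought that the hydrogen would have to sit in a badly bent arrangement between carbon and oxygen. The forecaster argued that the nitrogen lone pairs next to C7 could take up the charge developing there (a mistake, since lone pairs are donors and cannot accept the negative charge that a departing proton leaves behind), and that the loss of H7 should be easier than from a plain alkyl carbon. It reasoned that the carbonyl group should make C4 receptive to the incoming carbon. To the forecaster these aids would soften the cost only partly, since it judged the carbon-oxygen bond of the acid to be short and strong. The forecaster assumed that the products would not be greatly stabilised against the reactants. It concluded that the transition state should therefore look like the products, with C4-O2 well stretched and C7-H7 clearly elongated.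

Geometry comes before energy in the calculated results. The saddle point shows lengths of 2.22 Å for C7-C4 and 1.22 Å for H7-O2 and 1.49 Å for C7-H7 and 1.83 Å for C4-O2 at the transition state. For what comes next, by bond order is meant the Wiberg bond order in the IAO basis, by charge the IAO charge, at B3LYP-D3(BJ)/def2-SVP on the data set's geometries. The two breaking bonds can be set side by side: the bond order of C7-H7 at the transition state, 0.30, is smaller than that of C4-O2, 0.43. For the two forming bonds, the bond order of H7-O2 at the transition state, 0.40, is larger than that of C7-C4, 0.28. On how far each bond stands: C7-H7 stands at 67% of its change in bond order at the transition state, and C4-O2 stands at 61% of its change in bond order. For the new bonds, C7-C4 stands at 32% of its change in bond order, and H7-O2 stands at 45% of its change in bond order. Two of the possible pairings are decided by the calculation: at the transition state, C7-H7 is further along than C7-C4, and C4-O2 is further along than C7-C4 at the transition state. Over the whole ring, on average the four forming and breaking bonds stand at 51% of their change in bond order at the transition state, and the calculation gives a synchronicity of 0.83 at the transition state. The charges it gives are 0.23 e on C7 at the transition state, 0.28 e on H7 and -0.62 e on O2, and beside them stands 0.45 e on C4.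

Turning to the energetics, energies are given in electronic energy at B3LYP-D3/TZVP in the gas phase, unless something else is named, and a barrier is counted from the separate reactants, each as the data set optimised it on its own. The RGD1 data set gives the energies, at B3LYP-D3/TZVP; ours, on the set's geometries, are the bond orders and charges, at B3LYP-D3(BJ)/def2-SVP; the set assigned the saddle point to this reaction with a trained classifier, and it reports no path followed from it at a DFT level. For the forward direction the calculation gives a barrier in electronic energy at B3LYP-D3/TZVP in the gas phase (above the separate reactants, each as the data set optimised it on its own) that comes to 65.7 kcal/mol. Between the two sides it gives a 3.4 kcal/mol reaction energy in electronic energy at B3LYP-D3/TZVP in the gas phase (between the molecules of the two sides, each as the data set optimised it on its own). For the back reaction it gives a reverse barrier in electronic energy at B3LYP-D3/TZVP in the gas phase (above the separate products, each as the data set optimised it on its own) that comes to 62.3 kcal/mol.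

The forecast can now be taken item by item. On the barrier: the blind forecast of 62.0 kcal/mol for the barrier in electronic energy at B3LYP-D3/TZVP in the gas phase (above the separate reactants, each as the data set optimised it on its own) was 3.7 kcal/mol too low. On the carbon-hydrogen bond of the ring: the blind forecast of 1.40 Å for C7-H7 at the transition state was 0.09 Å too short, which counts as a hit. On the carbon-oxygen bond of the acid: the forecast of 1.95 Å for C4-O2 was 0.12 Å too long, which counts as a hit. On the position of the saddle point: the blind forecast that the transition state would be late does not hold: the saddle point is central. A second calculation, at the more reliable ωB97M-V/def2-TZVP//B3LYP-D3(BJ)/def2-SVP and with each molecule at its lowest located minimum, gives this step a forward barrier of 79.6 kcal/mol and a reaction energy of +11.3 kcal/mol.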